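`CCC[N:3]([C:1](C)=O)/[C:5](C)=[N:9]/CC>>CCC/[N:3]=[C:5](\C)[N:9](CC)[C:1](C)=O`

`CC/[N:9]=[C:5](\C)[N:3](C1CC1)[C:1](C)=O>>CC[N:9](/[C:5](C)=[N:3]/C1CC1)[C:1](C)=O`

Taken from left to right as drawn, the one reaction is a 1,3-shift of an acyl group between the two nitrogens of an amidine and so is the other.

The single change between the two structures is the group on N3: a propyl group in the propyl member, a cyclopropyl group in the cyclopropyl member. On the left-hand side of each reaction stands an amidine whose acyl carbon C1 is bonded to N3, with N9 as the nitrogen doubly bonded to C5. On the right-hand side stands the isomeric amidine, with C1 bonded to N9 and N3 as the nitrogen doubly bonded to C5. The right-hand side has a bond that the left-hand side lacks, C1-N9, and the bond C1-N3 is gone. N3-C5 rises to a double bond and C5-N9 drops to a single bond. These changes are the same in the propyl member and the cyclopropyl member. The varied group is attached directly to N3 on each side, so it stands on an atom whose bonds change. On the left-hand side, both C1 and C5 are adjacent to that nitrogen; on the right-hand side, C5 alone is.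

The level B3LYP-D3(BJ)/def2-SVP and the gas phase are common to the four reaction energies; both reaction energies are defined alike: the difference between the reactant and the product, each at its lowest located minimum, with the left-hand side subtracted; reactants and products keep the structures optimised at B3LYP-D3(BJ)/def2-SVP, where their harmonic frequencies are computed as well; two reaction energies within 1.0 kcal/mol of each other are too close to call; otherwise the more negative one is named as the lower; free energy is meant at 298.15 K, with each molecule as an ideal gas at 1 atm.

The propyl member's reaction energy in electronic energy amounts to -0.1 kcal/mol, the cyclopropyl member's to -3.9 kcal/mol, so that the cyclopropyl member lies 3.8 kcal/mol lower.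

For the reaction energy in free energy the calculation returns -1.1 kcal/mol for the propyl member and -2.6 kcal/mol for the cyclopropyl member, so that the cyclopropyl member lies 1.5 kcal/mol lower.

Run the cyclopropyl member's reaction forwards and the propyl member's backwards, on paper: the energy of that exchange is the cyclopropyl member's reaction energy less the propyl member's.

The step from electronic energy to free energy changes the reaction energy of the propyl member by -1.0 kcal/mol and that of the cyclopropyl member by +1.3 kcal/mol; the difference between the two changes by 2.3 kcal/mol, from -3.8 kcal/mol to -1.5 kcal/mol.

In this class, where 68 pairs of 62 reactions are counted, a reaction energy shifts by 0.4 kcal/mol in the median, a difference by 0.5 kcal/mol (sizes only); eight in ten differences change by 0.9 kcal/mol at most; 41 pairs can be ranked in electronic energy, and in free energy the ranking is unchanged in 34, reversed in none and lost, as too close, in 7; that count includes this pair.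

For one more pair from the class, the difference in electronic energy serves as the estimate in free energy, to within 0.9 kcal/mol eight times out of ten; the ranking is kept in 34 of 41 ranked pairs; single reaction energies are shifted no more than differences in this class: 0.4 kcal/mol against 0.5 kcal/mol in the median; agreement between the two settings is counted; the accuracy of the harmonic treatment is a separate matter.

In this pair the difference changes by 2.3 kcal/mol, outside the rule's 0.9 kcal/mol; in electronic energy as in free energy, the lower reaction energy belongs to the cyclopropyl member.

How often such an estimate holds was counted on some computed cases of the class; for further cases it may hold less often.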